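Start with the reactant `C[C@:7]([N+](=O)[O-])([CH2:9][CH:5]=[CH2:6])[CH:8]=[CH2:4]`. C7 is a quaternary carbon: it bears a methyl group, a nitro group, the vinyl arm that begins at C8 and ends at C4, and the allyl arm that runs through C9 and C5 to C6. The two alkene ends, C4 and C6, are both unsubstituted methylene carbons.

Which bonds must change to reach `C/[C:7]([N+](=O)[O-])=[CH:8]\[CH2:4][CH2:6][CH:5]=[CH2:9]`? C6-C4 forms and C9-C7 breaks. C7-C8 rises to a double bond and C8-C4 drops to a single bond. On the other arm C5-C9 rises to a double bond and C6-C5 drops to a single bond. The reacting atoms form a ring of six atoms at the transition state, and the shape studied is the boat.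

How high would the climb be, judged from the structures alone? The forecaster reasoned that cleavage at the fully substituted C7 should come easily. It reasoned that the nitro group would stabilise the allylic character developing at C7. The forecaster thought that the boat shape would cost extra energy through the eclipsing of the two allyl fragments.

What of the energy of the step as a whole? The forecaster argued that the product should gain from a trisubstituted alkene conjugated with the nitro group. It reasoned that the removal of the quaternary centre would help the product as well.

An energy needs its convention: what follows is electronic energy at ωB97M-V/def2-TZVP on geometries from B3LYP-D3(BJ)/def2-SVP in the gas phase wherever nothing else is named, with each barrier counted from the reactant at its lowest located minimum.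

For this saddle point the calculation gives a barrier of 45.7 kcal/mol in electronic energy above the reactant at its lowest located minimum at ωB97M-V/def2-TZVP//B3LYP-D3(BJ)/def2-SVP in the gas phase. On the height of the climb, the blind forecast of 35.0 kcal/mol for the barrier in electronic energy above the reactant at its lowest located minimum at ωB97M-V/def2-TZVP//B3LYP-D3(BJ)/def2-SVP in the gas phase came out 10.7 kcal/mol too low.

From where is the climb counted? Taking the other starting point, one obtains a barrier of 45.1 kcal/mol in electronic energy above the minimum at the reactant end of the path at ωB97M-V/def2-TZVP//B3LYP-D3(BJ)/def2-SVP in the gas phase.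

What do other levels make of the same geometries? Side by side, on the geometries optimised at B3LYP-D3(BJ)/def2-SVP, the saddle point's and those of the minima on both sides, the barrier in electronic energy above the reactant at its lowest located minimum in the gas phase comes to 36.5 kcal/mol at B3LYP-D3(BJ)/def2-SVP, 43.5 kcal/mol at M06-2X/6-311+G(d,p), 43.3 kcal/mol at M06-2X/def2-TZVP, 38.5 kcal/mol at PBE0-D3(BJ)/def2-TZVP and 45.7 kcal/mol at ωB97M-V/def2-TZVP. Set against B3LYP-D3(BJ)/def2-SVP, PBE0-D3(BJ)/def2-TZVP//B3LYP-D3(BJ)/def2-SVP raises the barrier, counted from the reactant at its lowest located minimum, by 2.0 kcal/mol, both in electronic energy in the gas phase. Set against B3LYP-D3(BJ)/def2-SVP, M06-2X/def2-TZVP//B3LYP-D3(BJ)/def2-SVP raises the barrier, counted from the reactant at its lowest located minimum, by 6.8 kcal/mol, both in electronic energy in the gas phase. Set against B3LYP-D3(BJ)/def2-SVP, M06-2X/6-311+G(d,p)//B3LYP-D3(BJ)/def2-SVP raises the barrier, counted from the reactant at its lowest located minimum, by 7.1 kcal/mol, both in electronic energy in the gas phase.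

There remains the balance between the two sides, computed as a -1.1 kcal/mol reaction energy in electronic energy between the separate, relaxed molecules of the two sides at ωB97M-V/def2-TZVP//B3LYP-D3(BJ)/def2-SVP in the gas phase. The blind forecast of -10.0 kcal/mol for the reaction energy in electronic energy between the separate, relaxed molecules of the two sides at ωB97M-V/def2-TZVP//B3LYP-D3(BJ)/def2-SVP in the gas phase came out 8.9 kcal/mol too low.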